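`o1[cH:1][cH:7][cH:4][cH:8]1.C[C:6](C=O)=[CH2:9]`

What does exchanging the formyl group on C6 for a methylsulfonyl group do to the barrier and the transition state when furan adds to the alkene partner?

In both reactions furan, `[cH:4]1[cH:7][cH:1]o[cH:8]1`, meets an alkene whose C9 is a methylene end and whose C6 carries a methyl group. Two bonds form, C1-C9 and C8-C6. C9-C6 drops to a single bond, and so do C1-C7 and C4-C8, while C7-C4 rises to a double bond. The ring oxygen ends up bridging C1 and C8. In both transition states the reacting atoms form a ring of six, and both are exo.

One thing differs: the second group on C6, formyl in `[CH2:9]=[C:6](C)C=O` and methylsulfonyl in `[CH2:9]=[C:6](C)S(C)(=O)=O`. This group stands directly on a reacting atom. C6 gains a bond to C8, and in the product it is bonded to C8, C9, the methyl group and the varied group.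

That leaves four questions. What happens to the barrier? Which new bond has come further at the formyl member's transition state? How evenly do the bonds change in each member? Where does each step end?

Unless something else is named, an energy here is an electronic energy at ωB97M-V/def2-TZVP on geometries from B3LYP-D3(BJ)/def2-SVP in the gas phase, and a barrier is counted from the separated molecules. For the barrier, the calculation finds that going from the formyl member to the methylsulfonyl member lowers the barrier in electronic energy above the separated molecules at ωB97M-V/def2-TZVP//B3LYP-D3(BJ)/def2-SVP in the gas phase by 3.3 kcal/mol, from 22.5 kcal/mol to 19.2 kcal/mol.

Now to the two transition states. The charges are IAO charges and the bond orders are of Wiberg's kind, in the IAO basis, at B3LYP-D3(BJ)/def2-SVP. The new bond at the carbon holding the varied group is the one to ask about, set beside C1-C9. At the transition state of the formyl member, C8-C6 is less advanced than C1-C9. How evenly do the bonds change in each member? The synchronicity at the transition state of the formyl member, 0.58, is smaller than that at the transition state of the methylsulfonyl member, 0.83. Across the furan carbons and the forming bonds as a pair, the two members are about the same in the mean share of their change in bond order that the two forming bonds have made, the charge on C1 and the charge on C8, all at the transition state.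

What of the two alkene carbons? The charge on C6 at the transition state of the formyl member, -0.07 e, is more positive than that at the transition state of the methylsulfonyl member, -0.26 e. At the methylene end, the charge on C9 at the transition state of the formyl member, -0.25 e, is more positive than that at the transition state of the methylsulfonyl member, -0.28 e. Along the path, the transition state is central in both members.

Where does each step end once the new ring has closed? The reaction energy in electronic energy between the separate, relaxed molecules of the two sides at ωB97M-V/def2-TZVP//B3LYP-D3(BJ)/def2-SVP in the gas phase for the methylsulfonyl member, -15.9 kcal/mol, is lower than that for the formyl member, -9.9 kcal/mol.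

Read with the energies of the geometry calculation itself, the barrier in electronic energy above the separated molecules at B3LYP-D3(BJ)/def2-SVP in the gas phase for the methylsulfonyl member, 14.3 kcal/mol, is lower than that for the formyl member, 17.4 kcal/mol.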